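Take the ketone `C[C:2](=[O:3])[C@@H:5](c1ccco1)[SiH3:6]` and start with what sits around the reacting atoms. C2 is the carbonyl carbon: it carries a methyl group, a double bond to O3 and a single bond to C5. C5 is the carbon next to the carbonyl, and it carries four different groups: the acetyl group through C2, one hydrogen, a furan ring and a silyl group. The silicon of that silyl group is Si6, and it bears three hydrogens besides its bond to C5. The furan has five ring atoms, one of them oxygen, and it is attached through the ring carbon beside that oxygen. O3 has a single neighbour in this structure, C2. The structure on the other side of the arrow is `C/[C:2]([O:3][SiH3:6])=[CH:5]\c1ccco1`, a silyl enol ether.

As drawn, from left to right, this step is a 1,3-shift of a silyl group from carbon to oxygen.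

Now go through the drawing atom by atom. Both structures hold the same atoms and neither carries a formal charge, so nothing enters or leaves. Si6 starts on C5 and ends on O3. Si6-O3 forms. Si6-C5 breaks. That makes one bond formed and one broken, and the silicon keeps its three hydrogens throughout. The atoms between the two silicon positions change their bonding as well: C5-C2 rises to a double bond, and C2-O3 drops to a single bond. O3 now has two neighbours, C2 and Si6. C2 keeps its methyl group and now carries the silyloxy group on one end of the new double bond. C5 stands at the other end of that double bond, with its hydrogen and the furan ring still attached, and it now has three neighbours in place of four. The furan ring itself is drawn alike on both sides of the arrow. Where between these two structures does the saddle point of this step lie?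

Energies are electronic, at B3LYP-D3(BJ)/def2-SVP in the gas phase, counted from the minimum at the reactant end of the path; how far a bond has come means the share made of its change in Wiberg bond order between the path's two ends. The step has a barrier of 26.2 kcal/mol and a reaction energy of -10.3 kcal/mol. The saddle point in numbers: Si6-O3 1.94 Å (bond order 0.44) and Si6-C5 2.26 Å (bond order 0.39). 54%: so far, on the mean, the two forming and breaking bonds have come at the saddle point; over 171 steps of the class, computed alike, the median is 54%, and the middle eight tenths run from 52% to 55%: this step lies at that median. Of these steps the half with a reaction energy of -7.8 kcal/mol or under has its saddle points at a median of 53%, the other half at 55%: in this class the bonds have come less far at the saddle points of the more downhill steps; this step is of the more downhill half. Three classes computed alike, in the order of their median reaction energies, each with that median and with the median of how far the bonds have come at its saddle points: 86 steps of the kind a gas-phase insertion of a singlet carbene into the O-H bond of a single alcohol molecule: -65.5 kcal/mol, 48%; 79 steps of the kind a gas-phase addition of the O-H bond of a single water or alcohol molecule across a carbonyl oxide: -31.0 kcal/mol, 27%; this step's own class, 171 steps: -7.8 kcal/mol, 54%. In this step's class the bonds have come within 2 points of the class's median in eight of ten or more of the steps: so much to allow for on a next step of the class; less far the more downhill that next step is.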